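`C([CH:4]=[CH2:6])N(c1nccc(F)[c:1]1)C(=O)c1ccccc1C`

The bonds in question are C6-C1 and C6-C4, in this reaction: `C([CH:4]=[CH2:6])N(c1nccc(F)[c:1]1)C(=O)c1ccccc1C>>[c:1]12c(N(C[CH:4][CH2:6]2)C(=O)c2c(C)cccc2)nccc1F`. C6-C1 forms, and no bond is drawn as breaking. C6-C4, the double bond of the allyl group, becomes a single bond, and in the product the radical is drawn on C4. In kind, the step is a closure of a six-membered ring by an aryl radical at an allyl group.

Now the neighbours of the reacting atoms. C1 is the radical carbon of the pyridine ring, and it sits between the ring carbon that bears fluorine and the ring carbon that bears the amide nitrogen. That nitrogen carries the allyl group and a benzoyl group with an ortho methyl, so the tether between C1 and C6 runs through the amide nitrogen. C6 is the methylene end of the allyl group. The fluorine and the methyl group sit on neither of the two bonds named above.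

How far apart are C1 and C6 in the transition structure, and how long is C6-C4 there? The transition state has C6-C1 at 2.33 Å in the transition structure, with C6-C4 of length 1.35 Å in the transition state. Alongside these stand C6-C4 at 1.33 Å at the reactant end and C6-C4 at 1.49 Å at the product end of the path. The finished ring has a C6-C1 distance of 1.51 Å at the path's end.

What does it cost to reach that transition state, and where does the step end? For the energies, barriers count from the minimum at the start of the path, in gas-phase free energy (1 atm, 298 K, Grimme's treatment of low modes). A neural network potential named OrbMol v2 provided the energies and structures. The computation finds a barrier that comes to 3.6 kcal/mol. For the step as a whole there is a reaction energy that comes to -40.6 kcal/mol between the path's two minima. The path was followed from one initial conformer. The potential mimics ωB97M-V/def2-TZVPD.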